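`C=C/[CH:8]=[N+:1](/C)[CH2-:5].Br[C:2]#[CH:9]`

Two carbon-carbon bonds have to be made here, C8-C9 and C5-C2. Nothing is drawn as breaking outright, and no atom leaves. C8-N1 drops to a single bond, and C9-C2 goes from a triple to a double bond. The step as drawn is `C=C/[CH:8]=[N+:1](/C)[CH2-:5].Br[C:2]#[CH:9]>>C=C[C@H:8]1[N:1](C)[CH2:5][C:2](Br)=[CH:9]1`. As drawn, from left to right, this step is a 1,3-dipolar cycloaddition of an azomethine ylide to an alkyne.

Start on the left. N1 carries the positive charge, a methyl group and the double bond to C8. C5 is the methylene end and carries the negative charge. C8 bears a hydrogen and a vinyl group. In the other partner, C2 holds the bromine, C9 holds a hydrogen, and the triple bond joins the two. On the right, C5 is joined to C2 and C8 is joined to C9. The product has a ring of five atoms: N1, C5, C2, C9 and C8. The double bond of that ring lies between C2 and C9, with the bromine still on C2. The vinyl group stays on C8, outside the ring, and the methyl group stays on N1. C8 now has four different groups on it: a hydrogen, the vinyl group, N1 and C9. The product carries no formal charges, where the left partner had one plus and one minus.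

For the energies from here on, unless the sentence names something else, read every energy as electronic energy at B3LYP-D3(BJ)/def2-SVP in the gas phase and every barrier as measured from the complex of the two partners. The bond orders are of Wiberg's kind, in the IAO basis.

Where on the way does the transition state lie? The transition state comes at 18% of the stretch of the path in which the bonds change. The atoms to watch there are C8 and C9, and C5 and C2. In the calculation, 18% of the way along the stretch of the path in which the bonds change, the electronic energy at B3LYP-D3(BJ)/def2-SVP in the gas phase lies 3.4 kcal/mol above the complex of the two partners; C8-C9 measures 2.72 Å (bond order 0.13), C5-C2 measures 2.45 Å (0.20).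

How high is the barrier? The calculation gives a 3.4 kcal/mol barrier at B3LYP-D3(BJ)/def2-SVP in the gas phase, in electronic energy, above the complex of the two partners. A second figure for the same climb is a 4.5 kcal/mol barrier at ωB97M-V/def2-TZVP//B3LYP-D3(BJ)/def2-SVP in the gas phase, in electronic energy, above the complex of the two partners.

How far have the bond changes come at the transition state? Judged by how far the bond changes have come at the transition state, 16% on average (under 40% early, over 60% late), the transition state is early; the per cent of the stretch says where it lies on the way, which is another measure. Along the path the bonds change in one stage.

Now the same two bonds, C8-C9 and C5-C2, at a second point of the path. On the computed path, 99% of the way along the stretch of the path in which the bonds change, the electronic energy at B3LYP-D3(BJ)/def2-SVP in the gas phase lies 65.1 kcal/mol below the complex of the two partners; C8-C9 measures 1.66 Å (bond order 0.91), C5-C2 measures 1.53 Å (0.99). At 99% of that stretch the path is not yet at its end: the energy there lies 13.5 kcal/mol above the minimum at the product end of the path. The step has a reaction energy of -78.6 kcal/mol at B3LYP-D3(BJ)/def2-SVP in the gas phase, in electronic energy, between the minima at the two ends of the path.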